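`c1coc([C@@H:5]([CH2:7][CH:6]=[CH2:9])[CH:1]=[CH2:3])c1>>c1coc(/[CH:5]=[CH:1]\[CH2:3][CH2:9][CH:6]=[CH2:7])c1`

`c1ccc(O[C@@H:5]([CH2:7][CH:6]=[CH2:9])[CH:1]=[CH2:3])cc1>>c1ccc(O/[CH:5]=[CH:1]\[CH2:3][CH2:9][CH:6]=[CH2:7])cc1`

Each of the two reactions drawn here, read from left to right, is a Cope rearrangement.

The one change between the two structures is the group on C5: the 2-furyl member carries a furan ring there, attached through the ring carbon next to the ring oxygen, and the phenoxy member carries a benzene ring attached through an oxygen atom. In both reactants, C5 also bears one hydrogen, a vinyl group made up of C1 and C3, and an allyl group made up of C7, C6 and C9. These atoms form an open chain of six carbons in the sequence C3, C1, C5, C7, C6, C9, with a double bond at each end. The reaction joins the two ends of this chain: C9-C3 forms and C7-C5 breaks. C5-C1 and C6-C7 each rise to a double bond, while C1-C3 and C9-C6 each drop to a single bond. The varied group therefore sits directly on an atom that loses a bond, and its own ring is untouched in the drawn change. In each product, C5 bears the varied group and is doubly bonded to C1, with the group and C3 cis across that bond. C6 and C7 form a terminal vinyl group at the far end of the chain.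

No structure is optimised anew for either level: the geometries are those of B3LYP-D3(BJ)/def2-SVP; the zero of both barriers is the reactant at its lowest located minimum; at 1.0 kcal/mol or less a gap counts as too close to call; every barrier below is an electronic energy in the gas phase.

The barriers at B3LYP/def2-SVP are 32.0 kcal/mol for the 2-furyl member and 34.8 kcal/mol for the phenoxy member; the 2-furyl member's is the lower by 2.8 kcal/mol.

The 2-furyl member's barrier stands at 28.4 kcal/mol and the phenoxy member's at 31.3 kcal/mol at B3LYP-D3(BJ)/def2-SVP: the 2-furyl member has the lower barrier, by 2.9 kcal/mol.

The barriers move by -3.6 kcal/mol for the 2-furyl member and by -3.5 kcal/mol for the phenoxy member between B3LYP/def2-SVP and B3LYP-D3(BJ)/def2-SVP; with its sign, as the phenoxy member's barrier less the 2-furyl member's, the gap reads +2.8 kcal/mol and then +2.9 kcal/mol: a move of 0.1 kcal/mol.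

Across 249 counted pairs of 192 reactions in this class, the median size of a barrier's move is 2.7 kcal/mol, that of a gap's move 0.5 kcal/mol; 0.9 kcal/mol or less is the move of eight gaps in ten; the order that is called at B3LYP/def2-SVP, in 152 pairs, stands at B3LYP-D3(BJ)/def2-SVP in 130, is turned round in 1 and is too close to call in 21; this pair is one of those counted.

For a further pair of this class, carry the gap over from B3LYP/def2-SVP to B3LYP-D3(BJ)/def2-SVP unchanged and allow 0.9 kcal/mol, which covers eight cases of ten; against a gap's 0.5 kcal/mol, a barrier's own median move is 2.7 kcal/mol: twice as much or more; these numbers are on the change of level alone, not on how true either level is.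

For this pair the gap's move is 0.1 kcal/mol: within the 0.9 kcal/mol that covers eight cases of ten; the 2-furyl member has the lower barrier at B3LYP/def2-SVP and at B3LYP-D3(BJ)/def2-SVP alike: the order holds.

How often such an estimate holds was counted on some computed cases of the class; for further cases it may hold less often.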